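Notes to self, starting from the drawing: `CCC(=O)[C:6](/[CH:7]=[CH:5]\[CH:3]=[CH:2]\C)=[C:1]=O>>CCC(=O)[C:6]1=[CH:7][CH:5]=[CH:3][C@@H:2](C)[C:1]1=O`. C1 is the ketene carbon, carrying its oxygen and its double bond to C6. C6 bears the propanoyl group as well as the unsaturated chain, which runs through C7, C5 and C3 to C2. C2 bears a methyl group and a hydrogen.

As drawn, from left to right, this step is a six-electron ring closure of a dienylketene to a cyclohexa-2,4-dienone.

One new bond is needed: C1-C2 forms. No bond breaks as drawn. The product has a six-membered ring. Around that ring the drawing reassigns the double bonds. C1-C6 drops to a single bond, C6-C7 rises to a double bond, C7-C5 drops to a single bond, C5-C3 rises to a double bond, and C3-C2 drops to a single bond.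

Open questions: how close are C1 and C2 at the saddle point, how far has the new bond come, and what are its neighbours doing by then? For the bookkeeping, the charges are IAO charges and the bond orders are of Wiberg's kind, in the IAO basis, at B3LYP-D3(BJ)/def2-SVP.

The saddle point, with a single imaginary frequency of 424i cm-1, has C1-C2 measuring 2.18 Å at the transition state, compared with C1-C2 measuring 1.54 Å at the product end of the path. C1-C2 has made 30% of its change in bond order at the transition state. The optimised structure has a C1-C6 bond order of 1.39, a C7-C5 bond order of 1.59 and a C3-C2 bond order of 1.54. Its other two bonds in the chain show a C6-C7 bond order of 1.21 and a C5-C3 bond order of 1.26.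

What happens to the charges on the two atoms closing the ring? The calculation starts from C1 with a charge of 0.45 e at the reactant end of the path and C2 with a charge of -0.12 e. At the saddle point it has C1 with a charge of 0.38 e at the transition state and C2 with a charge of -0.15 e.

Where does this point lie between the two ends? This is an early transition state, and the path has a single stage.

How high is the climb? What follows is electronic energy at M06-2X/def2-TZVP on geometries from B3LYP-D3(BJ)/def2-SVP in the gas phase wherever nothing else is named, with each barrier counted from the reactant at its lowest located minimum. On the geometries optimised at B3LYP-D3(BJ)/def2-SVP, the saddle point's and those of the minima on both sides, the barrier in electronic energy above the reactant at its lowest located minimum in the gas phase comes to 8.4 kcal/mol at B3LYP-D3(BJ)/def2-SVP, 10.3 kcal/mol at B3LYP-D3(BJ)/def2-TZVP, 10.8 kcal/mol at M06-2X/6-311+G(d,p), 7.3 kcal/mol at PBE0-D3(BJ)/def2-SVP and 12.0 kcal/mol at M06-2X/def2-TZVP.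

Does a continuum medium move the barrier? Going from the gas phase to the SMD (solvation model based on density) continuum model of acetonitrile at B3LYP-D3(BJ)/def2-SVP, in electronic energy, moves the barrier, counted from the reactant at its lowest located minimum, by 0.4 kcal/mol, which counts as about the same.

Where does the step end? The calculation closes it with a -19.2 kcal/mol reaction energy in electronic energy between the separate, relaxed molecules of the two sides at M06-2X/def2-TZVP//B3LYP-D3(BJ)/def2-SVP in the gas phase.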